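We start with the frontier orbitals of the two molecules on the board, and we name them as we go: partner A is `[CH2:2]=[N+:9]([O-:6])CC`, which bears C2, O6 and N9, and partner B is `[N:4]#[C:5]c1cc(F)cc(F)c1`, which bears N4 and C5. Partner A offers the HOMO of partner A at -6.1 eV at B3LYP-D3(BJ)/def2-SVP and the LUMO of partner A at -0.7 eV at B3LYP-D3(BJ)/def2-SVP. Partner B offers the HOMO of partner B at -7.7 eV at B3LYP-D3(BJ)/def2-SVP and the LUMO of partner B at -2.1 eV at B3LYP-D3(BJ)/def2-SVP. Which pairing of a filled with an empty orbital has the narrower gap? The gap from the HOMO of partner B to the LUMO of partner A at B3LYP-D3(BJ)/def2-SVP, 7.0 eV, is larger than the gap from the HOMO of partner A to the LUMO of partner B at B3LYP-D3(BJ)/def2-SVP, 4.0 eV.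

Now we draw the step: `CC[N+:9](=[CH2:2])[O-:6].Fc1cc(F)cc([C:5]#[N:4])c1>>CC[N:9]1[CH2:2][N:4]=[C:5](c2cc(F)cc(F)c2)[O:6]1`. As drawn, from left to right, this step is a 1,3-dipolar cycloaddition of a nitrone to a nitrile.

On partner A, C2 is a methylene end, drawn double to N9; N9 carries the ethyl group and a formal positive charge, and O6 carries the formal negative charge. On partner B, C5 carries a ring with two fluorines, and N4-C5 is drawn triple. Two bonds have to form, C2-N4 and O6-C5, and these close a five-membered ring of C2, N4, C5, O6 and N9. In the product, C2-N9 drops to a single bond and N4-C5 is drawn double. Three questions stand open: does the path pass through an intermediate, how far have the new bonds come at the saddle point, and what does the climb cost?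

We take the intermediate to begin with: the path runs in one stage. The saddle point has a single imaginary frequency of 415i cm-1, its five reacting atoms form a ring, and the optimised structure has C2-N4 at 2.05 Å and O6-C5 at 1.88 Å at the transition state. We set beside these a C2-N4 distance of 1.45 Å at the product end of the path and an O6-C5 distance of 1.36 Å.

Which of the two new bonds has come further? Here the bond orders are of Wiberg's kind, in the IAO basis, at B3LYP-D3(BJ)/def2-SVP. C2-N4 stands at 38% of its change in bond order at the transition state, and O6-C5 stands at 41% of its change in bond order. In the calculation, at the transition state, O6-C5 and C2-N4 are about equally far along. And where does this point lie between the two ends of the path? The saddle point is early.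

How high is it? Energies are given in free energy (low modes after Grimme, 1 atm) at ωB97M-V/def2-TZVP//B3LYP-D3(BJ)/def2-SVP in the gas phase, unless something else is named, and a barrier is counted from the separated molecules. The climb comes out as a barrier in free energy (low modes after Grimme, 1 atm) above the separated molecules at ωB97M-V/def2-TZVP//B3LYP-D3(BJ)/def2-SVP in the gas phase that comes to 25.6 kcal/mol.

What does it cost to bend each partner into shape? The electronic distortion energy of partner B at B3LYP-D3(BJ)/def2-SVP in the gas phase, 12.0 kcal/mol, is smaller than that of partner A, 18.1 kcal/mol. We can now write the balance for the saddle point: the 18.1 kcal/mol of electronic energy to distort partner A, the 12.0 kcal/mol of electronic energy to distort partner B and the electronic interaction energy of -23.2 kcal/mol between them add up to the barrier of 6.9 kcal/mol in electronic energy above the separated molecules at B3LYP-D3(BJ)/def2-SVP in the gas phase.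

Where does the step end? The step closes with a reaction energy of -12.9 kcal/mol in free energy (low modes after Grimme, 1 atm) between the separate, relaxed molecules of the two sides at ωB97M-V/def2-TZVP//B3LYP-D3(BJ)/def2-SVP in the gas phase.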